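A: Bonds to make and break, read off `CC(=O)[C:9]1=[CH:7][CH:1]=[CH:6][C:8](C)(C)[S:2]1>>CC(=O)[C:9](/[CH:7]=[CH:1]\[CH:6]=[C:8](C)C)=[S:2]`: S2-C8 breaks, and the drawing shows no new bond between atoms that were apart. S2-C9 rises to a double bond, and so do C8-C6 and C1-C7. C6-C1 and C7-C9 each drop to a single bond.

The step drawn here, read from left to right, is a six-electron ring opening of a 2H-thiopyran, in which the bond from sulfur to the saturated ring carbon breaks, to an open-chain thiocarbonyl compound with a cis middle double bond.

B: The reactant has a ring of six atoms as drawn, and the product has no ring at all. Where was the saddle point between them found?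

A: The saddle point and the minima on both sides were optimised at B3LYP-D3(BJ)/def2-SVP, in gas phase. Every other level is a single point on those geometries.

B: Two questions stay open, then. How high is that saddle point above the reactant? And how far does the number differ from one level to another?

A: Energies are given in electronic energy at B3LYP-D3(BJ)/def2-SVP in the gas phase and a barrier is counted from the reactant at its lowest located minimum, unless something else is named.

B: In what order do you take the other levels?

A: By their names: one functional with its two basis sets, then the next functional with its two.

B: What does the first of them do to the barrier?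

A: From B3LYP-D3(BJ)/def2-SVP to M06-2X/6-311+G(d,p)//B3LYP-D3(BJ)/def2-SVP the barrier, counted from the reactant at its lowest located minimum, rises by 5.2 kcal/mol; both barriers are in electronic energy in the gas phase.

B: Same functional, other basis set?

A: From B3LYP-D3(BJ)/def2-SVP to M06-2X/6-31G(d)//B3LYP-D3(BJ)/def2-SVP the barrier, counted from the reactant at its lowest located minimum, rises by 5.9 kcal/mol; both barriers are in electronic energy in the gas phase.

B: Now the next functional.

A: From B3LYP-D3(BJ)/def2-SVP to ωB97X-D/6-311+G(d,p)//B3LYP-D3(BJ)/def2-SVP the barrier, counted from the reactant at its lowest located minimum, rises by 5.3 kcal/mol; both barriers are in electronic energy in the gas phase.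

B: And its other basis set?

A: From B3LYP-D3(BJ)/def2-SVP to ωB97X-D/def2-TZVP//B3LYP-D3(BJ)/def2-SVP the barrier, counted from the reactant at its lowest located minimum, rises by 6.6 kcal/mol; both barriers are in electronic energy in the gas phase.

B: Those are shifts. What are the barriers themselves, in the same order?

A: At the geometry's own level, the reactant faces a barrier of 23.6 kcal/mol in electronic energy above the reactant at its lowest located minimum at B3LYP-D3(BJ)/def2-SVP in the gas phase. Next comes a barrier of 28.8 kcal/mol in electronic energy above the reactant at its lowest located minimum at M06-2X/6-311+G(d,p)//B3LYP-D3(BJ)/def2-SVP in the gas phase.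

B: The other basis set?

A: There the calculation has a barrier of 29.5 kcal/mol in electronic energy above the reactant at its lowest located minimum at M06-2X/6-31G(d)//B3LYP-D3(BJ)/def2-SVP in the gas phase.

B: And the next functional, with both of its basis sets?

A: It opens with a barrier of 28.9 kcal/mol in electronic energy above the reactant at its lowest located minimum at ωB97X-D/6-311+G(d,p)//B3LYP-D3(BJ)/def2-SVP in the gas phase. Its second entry is a barrier of 30.2 kcal/mol in electronic energy above the reactant at its lowest located minimum at ωB97X-D/def2-TZVP//B3LYP-D3(BJ)/def2-SVP in the gas phase.

B: How far apart do the two ends of the step lie, level by level?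

A: The calculation puts a 13.9 kcal/mol reaction energy in electronic energy between the reactant and the product, each at its lowest located minimum at B3LYP-D3(BJ)/def2-SVP in the gas phase on this ring opening. Next stands a 19.3 kcal/mol reaction energy in electronic energy between the reactant and the product, each at its lowest located minimum at M06-2X/6-311+G(d,p)//B3LYP-D3(BJ)/def2-SVP in the gas phase. Then comes an 18.9 kcal/mol reaction energy in electronic energy between the reactant and the product, each at its lowest located minimum at M06-2X/6-31G(d)//B3LYP-D3(BJ)/def2-SVP in the gas phase. The remaining two are an 18.1 kcal/mol reaction energy in electronic energy between the reactant and the product, each at its lowest located minimum at ωB97X-D/6-311+G(d,p)//B3LYP-D3(BJ)/def2-SVP in the gas phase and an 18.8 kcal/mol reaction energy in electronic energy between the reactant and the product, each at its lowest located minimum at ωB97X-D/def2-TZVP//B3LYP-D3(BJ)/def2-SVP in the gas phase.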